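The reaction `NC(=O)[C@H:1]([CH:7]=O)[CH3:4]>>NC(=O)[CH:1]=[CH2:4].O=[CH2:7]` asks for one bond to be made, C7-H4, and two to be broken, C4-H4 and C1-C7. The bonds that change in this step: a carbon-hydrogen bond forms, a carbon-carbon bond breaks, a carbon-hydrogen bond breaks and a carbon-carbon single bond becomes a double bond; the members of its class, steps that start from one molecule, drawn from two public data sets and recomputed here, share this pattern. The sorting looks at the changing bonds and at which of them share an atom, at nothing beyond in the molecule; the members hold up to 10 non-hydrogen atoms.

The reactant `[CH3:4][C@@H:1]([CH:7]=O)C(N)=O` is one open-chain molecule, a primary amide with no ring and no formal charge as drawn. Its reacting centre is C1, the carbon next to the amide carbonyl and a stereocentre. C1 bears four different substituents: the amide group, the formyl group through C7, the methyl group C4, and one hydrogen. C7 carries a carbonyl oxygen and one hydrogen of its own. C4 carries three hydrogens, and H4 is one of them. H4 has to travel from C4 to C7, while C7 parts from C1. At the saddle point the reacting atoms C1, C4, H4 and C7 form a ring of four atoms. One molecule gives two. The first is acrylamide, `[CH2:4]=[CH:1]C(N)=O`, in which C1-C4 rises to a double bond; C1 is no stereocentre any more, and C4 now bears two hydrogens. The second is formaldehyde, `[CH2:7]=O`, in which C7 has the former H4 as its new hydrogen.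

The geometries come from B3LYP-D3(BJ)/def2-SVP; the barriers, electronic energies in the gas phase, count from the minimum at the reactant end of the path. This step's barrier is 74.5 kcal/mol at B3LYP-D3(BJ)/def2-SVP and 76.7 kcal/mol at ωB97M-V/def2-TZVP: it moves by +2.2 kcal/mol. Over 309 steps of the class, computed alike, that change has a median of +2.7 kcal/mol; its middle eight tenths run from +0.1 kcal/mol to +5.4 kcal/mol: this step lies inside that span. For a next step computed alike expect the barrier at ωB97M-V/def2-TZVP within 2.7 kcal/mol of its barrier at B3LYP-D3(BJ)/def2-SVP plus the class's median: in the class itself that held for eight of ten or more of the steps. With nothing added this step's barriers at B3LYP-D3(BJ)/def2-SVP and at ωB97M-V/def2-TZVP lie 2.2 kcal/mol apart; the class's median added gives a sum of 77.2 kcal/mol, 0.5 kcal/mol away: within the allowance. This step belongs to the 309 steps counted.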